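`C/[N+:8]([O-:2])=[CH:7]/c1ccccc1Cl.FC(F)C[C:9]#[CH:3]`

Five atoms make the ring in which the bonds change: O2, C3, C9, C7, N8, and back to O2. I write the reaction down: `C/[N+:8]([O-:2])=[CH:7]/c1ccccc1Cl.FC(F)C[C:9]#[CH:3]>>C[N:8]1[O:2][CH:3]=[C:9](CC(F)F)[C@H:7]1c1ccccc1Cl`.

As drawn, from left to right, this step is a 1,3-dipolar cycloaddition of a nitrone to an alkyne.

I read the left side. O2 carries the negative charge and sits on N8, which carries the positive charge and a methyl group. N8 is double-bonded to C7. C7 holds one hydrogen and a benzene ring with a chlorine beside the point of attachment. Then the second partner. C3 is the terminal carbon, with its hydrogen. C9 is joined to C3 by a triple bond and carries the difluoroethyl chain.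

Now the right side. It shows a five-membered ring holding N8, O2, C3, C9 and C7. C7-C9 is a new bond. O2-C3 is a new bond. C7-N8 drops to a single bond. C9-C3 is drawn double there. The charges on O2 and N8 are gone. So two bonds form, and I have things to settle about them. I will ask each one when I reach it.

I fix my terms now: unless the sentence names something else, read every energy as electronic energy at B3LYP-D3(BJ)/def2-SVP in the gas phase and every barrier as measured from the complex of the two partners. For the bonds, bond orders are Wiberg bond orders in the IAO basis.

I look at the gaps C7-C9 and O2-C3. In the calculation, at 3% of the stretch of the path in which the bonds change, the electronic energy at B3LYP-D3(BJ)/def2-SVP in the gas phase is 9.2 kcal/mol above the complex of the two partners, with C7-C9 at 2.67 Å (bond order 0.05), O2-C3 at 2.39 Å (0.08).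

I keep going along the path. Where does the transition state lie? 42% of the stretch of the path in which the bonds change lies before the transition state. Is that early or late? Early or late is judged here by the bond orders: on average the two forming bonds have come 34% of their way at the transition state (early under 40%, late over 60%), which makes it early; the place on the way, in per cent of the stretch, is a second measure.

How high is it? The calculation has a barrier of 19.9 kcal/mol at B3LYP-D3(BJ)/def2-SVP in the gas phase, in electronic energy, above the complex of the two partners. Beside it stands a barrier of 22.1 kcal/mol at ωB97M-V/def2-TZVP//B3LYP-D3(BJ)/def2-SVP in the gas phase, in electronic energy, above the complex of the two partners.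

Now the two new bonds, C7-C9 and O2-C3. Which has come further at the transition state? O2-C3 and C7-C9 are about equally far along at the transition state. Do they change together or one after the other? Along the path C7-C9 and O2-C3 change together. Where along the stretch is each one half changed? C7-C9 is half changed at 54% of the stretch of the path in which the bonds change, and O2-C3 is half changed at 54% of that stretch. The path has a single stage.

I go on along the path and look at C7-C9 and O2-C3 once again. On the computed path, at 75% of the stretch of the path in which the bonds change, the electronic energy at B3LYP-D3(BJ)/def2-SVP in the gas phase is 0.7 kcal/mol above the complex of the two partners, with C7-C9 at 1.85 Å (bond order 0.75), O2-C3 at 1.68 Å (0.80).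

The path goes on beyond the point at 75% of that stretch: the energy there is still 35.8 kcal/mol above the minimum at the product end of the path. The whole step comes with a reaction energy of -35.1 kcal/mol at B3LYP-D3(BJ)/def2-SVP in the gas phase, in electronic energy, between the minima at the two ends of the path.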